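`CC(C)(C)O[C:6]([O:4][CH2:8][CH:1]=[CH2:3])=[CH2:5]`

A: C5-C3 has to form and O4-C8 has to break. The starting structure is `CC(C)(C)O[C:6]([O:4][CH2:8][CH:1]=[CH2:3])=[CH2:5]`. An allyl group stands on O4, and O4 stands on C6, which also carries a tert-butoxy group and the methylene end C5.

B: Those are the two bonds made and broken. What happens to the bonds around them?

A: C6-O4 rises to a double bond and C8-C1 rises to a double bond. C5-C6 drops to a single bond and C1-C3 drops to a single bond. The product is `CC(C)(C)O[C:6](=[O:4])[CH2:5][CH2:3][CH:1]=[CH2:8]`. C6 is now the carbonyl carbon of an ester group, C5 and C3 are neighbouring methylene groups, and C8 is the methylene end of a new alkene.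

B: Does the tert-butoxy group take part?

A: It stays on C6 from start to end, and none of its bonds changes.

B: Then where is the fork? I see one list of bonds.

A: The list is one and the same for both paths: `CC(C)(C)O[C:6]([O:4][CH2:8][CH:1]=[CH2:3])=[CH2:5]>>CC(C)(C)O[C:6](=[O:4])[CH2:5][CH2:3][CH:1]=[CH2:8]`. The paths go by the shape of the ring. Walk round it: C5 is joined to C6, C6 to O4, O4 to C8, C8 to C1 and C1 to C3, and the new bond between C3 and C5 closes it. At the transition state these reacting atoms form a ring of six atoms. One path has that ring as a boat, the other has it as a chair.

B: Then three questions stand open. How far have the two changing bonds come on each path? How high is each barrier? And does anything in the geometry go along with the barrier?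

A: Take the boat path. For the progress of the bonds, the bond orders are of Wiberg's kind, in the IAO basis, at B3LYP-D3(BJ)/def2-SVP. The optimised boat structure has 2.53 Å for C5-C3 and 1.88 Å for O4-C8 at the boat transition state.

B: Which of the two has come further?

A: At the boat transition state, C5-C3 is less advanced than O4-C8.

B: And on the other path?

A: The chair saddle point has 2.43 Å for C5-C3 and 1.85 Å for O4-C8 at the chair transition state, and at the chair transition state, C5-C3 is less advanced than O4-C8.

B: Where do the two saddle points stand along their paths?

A: The transition state is early in both paths. Set side by side, the two paths are about the same in the O4-C8 distance, the share of its change in bond order that C5-C3 has made and the share of its change in bond order that O4-C8 has made, all at the transition state.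

B: Both paths start from one reactant and arrive at one product. What does the overall change come to?

A: Energies enter here. Energies are given in electronic energy at ωB97M-V/def2-TZVP//B3LYP-D3(BJ)/def2-SVP in the gas phase, unless something else is named, and a barrier is counted from the reactant at its lowest located minimum. For the overall change, the reaction energy in electronic energy between the separate, relaxed molecules of the two sides at ωB97M-V/def2-TZVP//B3LYP-D3(BJ)/def2-SVP in the gas phase on the chair path, -36.4 kcal/mol, and that on the boat path, -36.4 kcal/mol, are about the same.

B: And how high is each barrier?

A: In the calculation, going from the chair path to the boat path raises the barrier in electronic energy above the reactant at its lowest located minimum at ωB97M-V/def2-TZVP//B3LYP-D3(BJ)/def2-SVP in the gas phase by 3.2 kcal/mol, from 24.5 kcal/mol to 27.7 kcal/mol. The chair path is favoured over the boat path, of the paths computed.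

B: What do the two barriers come to with the functional used for the geometries?

A: There, the barrier in electronic energy above the reactant at its lowest located minimum at B3LYP-D3(BJ)/def2-SVP in the gas phase on the chair path, 20.1 kcal/mol, is lower than that on the boat path, 22.5 kcal/mol.

B: Back to the structures, then. Which distance differs between the two saddle points?

A: The bond being made: C5-C3 at the chair transition state, 2.43 Å, is shorter than that bond at the boat transition state, 2.53 Å.

B: Does the barrier go along with the C5-C3 distance at the transition state?

A: In this pair the lower barrier in electronic energy above the reactant at its lowest located minimum at ωB97M-V/def2-TZVP//B3LYP-D3(BJ)/def2-SVP in the gas phase goes with the shorter C5-C3 distance at the transition state.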